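`C=C[N:7]=[N+:6]=[N-:3].CCC(=O)[C:1](C)=[CH2:5]`

A ring of five atoms carries the bond changes, N7, N6, N3, C5 and C1, as drawn in `C=C[N:7]=[N+:6]=[N-:3].CCC(=O)[C:1](C)=[CH2:5]>>C=C[N:7]1[N:6]=[N:3][CH2:5][C@@:1]1(C)C(=O)CC`. The step drawn here, read from left to right, is a 1,3-dipolar cycloaddition of an azide to an alkene. N7 is the end of the azide chain that bears the vinyl group, and N3 is its other end. C1 bears a methyl group and the carbonyl group, while C5 is the methylene end of the double bond. N7-C1 forms and N3-C5 forms; C1-C5 drops to a single bond, and so does N7-N6.

How high does the saddle point on the way to this ring lie? And how many values can that one saddle point carry, once the kind of energy, the level of theory and the medium are varied?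

The setting, unless another is named: electronic energy, ωB97M-V/def2-TZVP//B3LYP-D3(BJ)/def2-SVP, the gas phase, with a barrier measured from the separated molecules. The calculation finds a barrier that comes to 17.6 kcal/mol above the separated molecules, in electronic energy at ωB97M-V/def2-TZVP//B3LYP-D3(BJ)/def2-SVP in the gas phase.

Zero-point energy is the vibrational energy that a molecule keeps even in its lowest vibrational state. With this term included, the step has a barrier that comes to 18.5 kcal/mol above the separated molecules, in electronic energy with zero-point energy at ωB97M-V/def2-TZVP//B3LYP-D3(BJ)/def2-SVP in the gas phase. The next kind of energy brings a barrier that comes to 18.1 kcal/mol above the separated molecules, in enthalpy at ωB97M-V/def2-TZVP//B3LYP-D3(BJ)/def2-SVP in the gas phase. Free energy comes after that, first with the harmonic treatment, and the step then shows a barrier that comes to 31.0 kcal/mol above the separated molecules, in free energy (harmonic, 1 atm) at ωB97M-V/def2-TZVP//B3LYP-D3(BJ)/def2-SVP in the gas phase. A separate treatment of the low modes yields a barrier that comes to 31.8 kcal/mol above the separated molecules, in free energy (low modes after Grimme, 1 atm) at ωB97M-V/def2-TZVP//B3LYP-D3(BJ)/def2-SVP in the gas phase. A change of standard state leads to a barrier that comes to 29.1 kcal/mol above the separated molecules, in free energy (harmonic, 1 M) at ωB97M-V/def2-TZVP//B3LYP-D3(BJ)/def2-SVP in the gas phase. With both choices made, the step has a barrier that comes to 29.9 kcal/mol above the separated molecules, in free energy (low modes after Grimme, 1 M) at ωB97M-V/def2-TZVP//B3LYP-D3(BJ)/def2-SVP in the gas phase.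

The level that supplied the geometries offers a direct view of these shifts. There, going from electronic energy to electronic energy with zero-point energy at B3LYP-D3(BJ)/def2-SVP in the gas phase moves the barrier, counted from the separated molecules, by 0.9 kcal/mol: the two values count as about the same. Likewise, going from electronic energy to enthalpy at B3LYP-D3(BJ)/def2-SVP in the gas phase moves the barrier, counted from the separated molecules, by 0.5 kcal/mol: the two values count as about the same. In the same way, going from electronic energy to free energy (low modes after Grimme, 1 M) at B3LYP-D3(BJ)/def2-SVP in the gas phase raises the barrier, counted from the separated molecules, by 12.3 kcal/mol.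

The structures can stay while the level of theory is exchanged. Keeping the structures of the saddle point and of the minima on both sides as B3LYP-D3(BJ)/def2-SVP gave them, the barrier in electronic energy above the separated molecules in the gas phase is 10.8 kcal/mol at B3LYP-D3(BJ)/def2-SVP, 14.9 kcal/mol at M06-2X/6-31G(d), 14.1 kcal/mol at PBE0-D3(BJ)/def2-TZVP, 19.6 kcal/mol at ωB97X-D/def2-TZVP and 17.6 kcal/mol at ωB97M-V/def2-TZVP. Taken one at a time, going from B3LYP-D3(BJ)/def2-SVP to M06-2X/6-31G(d)//B3LYP-D3(BJ)/def2-SVP, in electronic energy in the gas phase, raises the barrier, counted from the separated molecules, by 4.1 kcal/mol. In the same way, going from B3LYP-D3(BJ)/def2-SVP to PBE0-D3(BJ)/def2-TZVP//B3LYP-D3(BJ)/def2-SVP, in electronic energy in the gas phase, raises the barrier, counted from the separated molecules, by 3.3 kcal/mol. For the third comparison, going from B3LYP-D3(BJ)/def2-SVP to ωB97X-D/def2-TZVP//B3LYP-D3(BJ)/def2-SVP, in electronic energy in the gas phase, raises the barrier, counted from the separated molecules, by 8.8 kcal/mol.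

The medium comes last, with two continuum models for each of two solvents. At B3LYP-D3(BJ)/def2-SVP, in electronic energy, a conductor-like polarizable continuum model of acetonitrile in place of the gas phase raises the barrier, counted from the separated molecules, by 1.2 kcal/mol. Next, at B3LYP-D3(BJ)/def2-SVP, in electronic energy, the SMD (solvation model based on density) continuum model of acetonitrile in place of the gas phase moves the barrier, counted from the separated molecules, by 0.3 kcal/mol: the two values count as about the same. For the other solvent, at B3LYP-D3(BJ)/def2-SVP, in electronic energy, a conductor-like polarizable continuum model of toluene in place of the gas phase moves the barrier, counted from the separated molecules, by 0.7 kcal/mol: the two values count as about the same. Finally, at B3LYP-D3(BJ)/def2-SVP, in electronic energy, the SMD (solvation model based on density) continuum model of toluene in place of the gas phase moves the barrier, counted from the separated molecules, by 0.6 kcal/mol: the two values count as about the same.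

The path ends at the ring `C=CN1N=NC[C@@]1(C)C(=O)CC`. The step has a -18.2 kcal/mol reaction energy between the minima at the two ends of the path, in electronic energy at B3LYP-D3(BJ)/def2-SVP in the gas phase. The step shows a -22.8 kcal/mol reaction energy between the minima at the two ends of the path, in electronic energy at ωB97M-V/def2-TZVP//B3LYP-D3(BJ)/def2-SVP in the gas phase.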